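Both paths start from one molecule, `C[C:4](=[C:3]=N)/[CH:6]=[CH:1]\C`, and they part in the rings they close. In this open chain C3 carries the nitrogen by a double bond and is joined to C4 by a second double bond. C4 bears a methyl group and is bonded to C6. C6 is doubly bonded to C1, which bears the other methyl group.

Path 1 is drawn as `C[C:4](=[C:3]=N)/[CH:6]=[CH:1]\C>>[H]/N=[C:3]1/[C:4]2(C)[CH:6]1[CH:1]2C`. Two bonds form here, C4-C1 and C6-C3, and the product is a bicyclic frame of two three-membered rings that share C4-C6. C4-C3 and C6-C1 each drop to a single bond.

Path 2 is drawn as `C[C:4](=[C:3]=N)/[CH:6]=[CH:1]\C>>[H]/N=[C:3]1\[C:4](C)=[CH:6][CH:1]1C`. One new bond forms, C1-C3, and it closes a four-membered ring. C4-C3 and C6-C1 each drop to a single bond, and C4-C6 rises to a double bond. In both products the nitrogen stays doubly bonded to C3 and the same four carbons make up the ring system. The fork lies in the partners: C3 gains a bond to C6 on path 1 and to C1 on path 2. How far has each new bond come at its transition state, how high is each barrier, and what separates the two saddle points?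

Progress along a forming bond is counted here in bond order, and the bond orders are of Wiberg's kind, in the IAO basis, at B3LYP-D3(BJ)/def2-SVP. C4-C1 has made 43% of its change in bond order at the transition state of path 1, and C6-C3 has made 78% of its change in bond order. At the transition state of path 2 the reacting atoms form a ring of four atoms. For the single new bond of that path, C1-C3 has made 43% of its change in bond order at the transition state of path 2.

How high are the two saddle points? Unless something else is named, an energy here is an electronic energy at ωB97M-V/def2-TZVP on geometries from B3LYP-D3(BJ)/def2-SVP in the gas phase, and a barrier is counted from the minimum at the reactant end of the path. Setting the two side by side, the calculation finds that from path 1 to path 2 the barrier in electronic energy above the minimum at the reactant end of the path at ωB97M-V/def2-TZVP//B3LYP-D3(BJ)/def2-SVP in the gas phase goes down by 26.7 kcal/mol, from 64.4 kcal/mol to 37.7 kcal/mol. With both barriers on the table, path 2 is favoured over path 1, of the paths computed.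

What sets the two saddle points apart? Path 1 has a pair of new bonds to make, and the question there is which of them has come further. In the optimised structure, at the transition state of path 1, C4-C1 is less advanced than C6-C3. That saddle point shows a synchronicity of 0.71 at the transition state of path 1, and the two forming bonds have made 60% of their change in bond order on average at the transition state of path 1.

Where along its own path does each saddle point stand? The transition state of path 1 is late, and the transition state of path 2 is central.

And the two products, the bicyclic frame and the four-membered ring? The reaction energy in electronic energy between the minima at the two ends of the path at ωB97M-V/def2-TZVP//B3LYP-D3(BJ)/def2-SVP in the gas phase on path 2, -4.8 kcal/mol, is lower than that on path 1, 16.1 kcal/mol.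

The geometry optimisation supplies a second pair of barriers, for the reader to set beside the gap above. One is a barrier of 62.9 kcal/mol in electronic energy above the minimum at the reactant end of the path at B3LYP-D3(BJ)/def2-SVP in the gas phase on path 1. The other is a barrier of 36.8 kcal/mol in electronic energy above the minimum at the reactant end of the path at B3LYP-D3(BJ)/def2-SVP in the gas phase on path 2.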